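Which bonds change in `C[C:9]1=[CH:1][S:5][C@H:8]1c1ccc([N+](=O)[O-])cc1>>C/[C:9]([CH:1]=[S:5])=[CH:8]\c1ccc([N+](=O)[O-])cc1`, what does the calculation give for the barrier of this step, and where does that barrier stand in its class? As drawn, from left to right, this step is a four-electron ring opening of a 2H-thiete.

S5-C8 breaks, and the drawing joins no new pair of atoms. S5-C1 rises to a double bond, C9-C8 rises to a double bond, and C1-C9 drops to a single bond. The reactant is a four-membered ring of one sulfur and three carbons. C9 carries a methyl group and is double-bonded to C1, C1 carries one hydrogen and is bonded to S5, and C8, bonded to S5 and C9, completes the ring. C8 is a stereocentre bearing one hydrogen and a para-nitrophenyl group. In the open-chain product, S5 is the terminal sulfur of a thioaldehyde at C1. C9 bears that thioaldehyde carbon and the methyl group, and C8, no longer a stereocentre, bears its hydrogen and the para-nitrophenyl group, drawn cis to the methyl group across the new double bond.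

Counted from the reactant at its lowest located minimum: electronic energies, gas phase, geometries from B3LYP-D3(BJ)/def2-SVP throughout. From M06-2X/def2-TZVP to ωB97M-V/def2-TZVP this step's barrier goes from 27.3 kcal/mol to 28.0 kcal/mol: by +0.7 kcal/mol. For that change the class's median is 0.0 kcal/mol over 106 steps computed alike; eight of ten lie between -0.2 kcal/mol and +0.6 kcal/mol; this step lies over the upper end of that span. At 0.0 kcal/mol the class's median move adds little, so the allowance matters most; for a next step computed alike expect the barrier at ωB97M-V/def2-TZVP within 0.6 kcal/mol of its barrier at M06-2X/def2-TZVP plus the class's median: in eight of ten cases or more a counted step stayed within the allowance. With no median added, this step's two barriers, 27.3 kcal/mol and 28.0 kcal/mol, are 0.7 kcal/mol apart; the sum comes to 27.3 kcal/mol with the median, 0.7 kcal/mol away: outside the allowance. This step belongs to the 106 steps counted.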